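`C[C:2](C)=[CH2:5].Clc1ccc([C:9](=[O:3])[O:1][OH:8])cc1`

The single change lies on C9 of the peroxy acid: in one member this carbon bears the 4-chlorophenyl group, as in `O=C(OO)c1ccc(Cl)cc1`, and in the other the 3-nitrophenyl group, as in `O=C(OO)c1cccc([N+](=O)[O-])c1`. The partner `C=C(C)C` is common to both, and the reaction as drawn for the 4-chlorophenyl member is `C[C:2](C)=[CH2:5].Clc1ccc([C:9](=[O:3])[O:1][OH:8])cc1>>C[C:2]1(C)[CH2:5][O:8]1.Clc1ccc([C:9]([OH:3])=[O:1])cc1`. The product `C[C:2]1(C)[CH2:5][O:8]1` holds a three-membered ring. In the drawing, C5-O8 forms, C2-O8 forms, O8-O1 breaks, O8-H8 breaks and H8-O3 forms. C9 keeps the same three neighbours, and its neighbours O1 and O3 are atoms at which a bond breaks or forms. The chlorine or the nitro group stands on the ring attached to C9, outside this set of atoms.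

What does the exchange do to the barrier, and what happens at the reacting bonds in each member? Unless something else is named, an energy here is an electronic energy at ωB97M-V/def2-TZVP on geometries from B3LYP-D3(BJ)/def2-SVP in the gas phase and a barrier is counted from the separated molecules. In the calculation, going from the 4-chlorophenyl member to the 3-nitrophenyl member lowers the barrier in electronic energy above the separated molecules at ωB97M-V/def2-TZVP//B3LYP-D3(BJ)/def2-SVP in the gas phase by 1.5 kcal/mol, from 19.8 kcal/mol to 18.3 kcal/mol.

Now the transition states. Bond orders are Wiberg bond orders in the IAO basis and charges are IAO charges, at B3LYP-D3(BJ)/def2-SVP. As for their place on the path, the transition state is early in both members.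

The bond to ask about is O8-O1, at the atom next to C9. Has it come as far as H8-O3, the new bond at the other neighbour of C9? O8-O1 is further along than H8-O3 at the transition state of the 4-chlorophenyl member, and at the transition state of the 3-nitrophenyl member, H8-O3 is less advanced than O8-O1. How does O8-O1 stand beside O8-H8, the other bond that O8 gives up? At the transition state of the 4-chlorophenyl member, O8-H8 is less advanced than O8-O1, and O8-O1 is further along than O8-H8 at the transition state of the 3-nitrophenyl member.

Then come the two new bonds from O8 to the alkene carbons, set beside the bonds of the moving hydrogen. For C5-O8 and the new bond at O3, C5-O8 is further along than H8-O3 at the transition state of the 4-chlorophenyl member, and C5-O8 is further along than H8-O3 at the transition state of the 3-nitrophenyl member. Beside the breaking bond at H8, C5-O8 is further along than O8-H8 at the transition state of the 4-chlorophenyl member, and C5-O8 is further along than O8-H8 at the transition state of the 3-nitrophenyl member. The optimised structures give for C2-O8 that C2-O8 is further along than O8-H8 at the transition state of the 4-chlorophenyl member, and at the transition state of the 3-nitrophenyl member, O8-H8 is less advanced than C2-O8.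

Across the reacting atoms as a set, the two members are about the same in the mean share of their change in bond order that the several forming and breaking bonds have made, the charge on C5, the charge on C2, the charge on O8, the charge on H8, the charge on O1, the charge on O3 and the synchronicity, all at the transition state. At the end of the step, the reaction energy in electronic energy between the separate, relaxed molecules of the two sides at ωB97M-V/def2-TZVP//B3LYP-D3(BJ)/def2-SVP in the gas phase for the 4-chlorophenyl member, -52.0 kcal/mol, and that for the 3-nitrophenyl member, -52.7 kcal/mol, are about the same. The final comparison concerns the method behind the geometries: the barrier in electronic energy above the separated molecules at B3LYP-D3(BJ)/def2-SVP in the gas phase for the 4-chlorophenyl member, 9.5 kcal/mol, is higher than that for the 3-nitrophenyl member, 8.0 kcal/mol.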